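`[CH:5]#[N+:2][NH-:7].CN(C)C(=O)[C:4](C)=[CH2:3]`

A dimethylamide group and a methyl group sit on C4 of the alkene, and its other end, C3, is a bare methylene carbon: `[CH:5]#[N+:2][NH-:7].CN(C)C(=O)[C:4](C)=[CH2:3]>>CN(C)C(=O)[C@@:4]1(C)[NH:7][N:2]=[CH:5][CH2:3]1`. As drawn, from left to right, this step is a 1,3-dipolar cycloaddition of a nitrile imine to an alkene. The nitrile imine `[CH:5]#[N+:2][NH-:7]` is a chain of three heavy atoms, C5, N2 and N7. C5, at one end, bears one hydrogen and is triply bonded to N2, which carries a formal positive charge. N7, at the other end, bears one hydrogen and a formal negative charge, and is singly bonded to N2. No further substituent stands on this chain. The alkene `[CH2:3]=[C:4](C)C(=O)N(C)C` has its double bond between C3 and C4. Beside the methyl group, C4 holds the carbonyl carbon of the amide, whose nitrogen bears two methyl groups. Two bonds form in this step. C5-C3 joins the hydrogen-bearing carbon of the chain to the methylene carbon, and N7-C4 joins the nitrogen end of the chain to the substituted alkene carbon. C3-C4 drops to a single bond, and C5-N2 drops from a triple to a double bond. The product `CN(C)C(=O)[C@:4]1(C)[CH2:3][CH:5]=[N:2][NH:7]1` is a neutral molecule with a new ring of five atoms, running C4, N7, N2, C5, C3. In this ring C5 bears one hydrogen and a double bond to N2, and N7 still bears its hydrogen. C4 is now a stereocentre, drawn in one configuration, with the methyl group, the amide group, N7 and C3 as its four substituents. On geometries from B3LYP-D3(BJ)/def2-SVP throughout: electronic energies in the gas phase, with barriers from the separated molecules. Between B3LYP-D3(BJ)/def2-SVP and B3LYP-D3(BJ)/def2-TZVP this step's barrier moves by +3.9 kcal/mol: from 2.4 kcal/mol to 6.3 kcal/mol. Eight of ten of the 173 steps of its class computed alike show a move between +2.1 kcal/mol and +3.9 kcal/mol, with a median of +2.6 kcal/mol: this step lies at the upper edge of that span. In eight of ten or more of these steps the class's median, added to the barrier at B3LYP-D3(BJ)/def2-SVP, gave the barrier at B3LYP-D3(BJ)/def2-TZVP to within 1.3 kcal/mol: on a next step of the class computed alike allow for that much. This step's own sum, 5.0 kcal/mol, misses its barrier at B3LYP-D3(BJ)/def2-TZVP by 1.3 kcal/mol: within the allowance; without the median added the miss is 3.9 kcal/mol; this step is one of the 173 steps counted.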